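Our forecaster had a drawing and the list of bonds that change, and that was all: it had no number from any calculation, no energy and no length. We stand where it stood, and we put up the same drawing. The step on the board is `COC(=O)[C:5]1=[C:9](c2ccco2)[CH2:7][O:3][C:4](=O)[CH2:6]1>>COC(=O)[C:5]([C:9](c1ccco1)=[CH2:7])=[CH2:6].O=[C:4]=[O:3]`. As drawn, from left to right, this step is a retro-hetero-Diels-Alder loss of carbon dioxide from a 3,6-dihydro-2-pyranone to a diene.

Let us read the left side with care. The reactant holds one six-membered ring. Walking round it we meet C5, C9, C7, O3, C4 and C6, and then we are back at C5. A double bond joins C5 to C9. The ester group sits on C5 and the furan ring sits on C9. C4 carries a carbonyl oxygen besides the ring oxygen O3, and C7 and C6 are both methylene carbons.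

Now the right side. C6-C4 breaks and C7-O3 breaks. C4 leaves with its two oxygens as carbon dioxide, and O3-C4 rises to a double bond. C6-C5 rises to a double bond and C9-C7 rises to a double bond, while C5-C9 drops to a single bond. What stays behind is a diene with two methylene ends, the ester group on one inner carbon and the furan ring on the other. The drawing leaves three things open: how high the climb is, how long the two breaking bonds are at the saddle point, and where on the path that saddle point sits.

The forecaster reasoned that two bonds would break at once. It expected the ester group and the furan ring to conjugate with the new diene, and it expected that to repay only part of the cost. The forecaster judged that the electronic balance of the step should be close to even. The forecaster inferred a figure for the barrier from that balance. The forecaster argued that the carbon-oxygen bond was the weaker and the more polar of the two. It expected that bond to run ahead of the carbon-carbon bond in its own bond order. It still expected C6-C4 to stand the longer of the two at the saddle point. It pictured both bonds partly broken there, and it concluded that the transition state would lie in the middle of the path.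

Now we turn to the calculation. Energies are given in electronic energy at ωB97M-V/def2-TZVP//B3LYP-D3(BJ)/def2-SVP in the gas phase, unless something else is named, and a barrier is counted from the reactant at its lowest located minimum. The height of the step comes first. The climb comes out as a barrier in electronic energy above the reactant at its lowest located minimum at ωB97M-V/def2-TZVP//B3LYP-D3(BJ)/def2-SVP in the gas phase that comes to 49.3 kcal/mol. The blind forecast of 47.0 kcal/mol for the barrier in electronic energy above the reactant at its lowest located minimum at ωB97M-V/def2-TZVP//B3LYP-D3(BJ)/def2-SVP in the gas phase was 2.3 kcal/mol too low.

Charges are IAO charges and bond orders are Wiberg bond orders in the IAO basis, at B3LYP-D3(BJ)/def2-SVP. Geometry next. The carbon-carbon bond comes now: the path takes it from C6-C4 at 1.52 Å at the reactant end of the path to C6-C4 at 1.79 Å at the transition state. The forecast of 2.15 Å for C6-C4 was 0.36 Å too long. The other breaking bond runs from C7-O3 at 1.43 Å at the reactant end of the path to C7-O3 at 2.17 Å at the transition state. The forecast of 2.05 Å for C7-O3 was 0.12 Å too short, which counts as a hit. The guess that C6-C4 would stand the longer of the two at the saddle point does not hold: C7-O3 is the longer.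

What do the bond orders say at that point? The bond order of C6-C4 at the transition state, 0.59, is larger than that of C7-O3, 0.29. The carbons of the new diene carry a C6-C5 bond order of 1.30 at the transition state, a C9-C7 bond order of 1.44 and a C5-C9 bond order of 1.31. Inside the leaving fragment we find an O3-C4 bond order of 1.52. How far has each breaking bond come? C6-C4 stands at 39% of its change in bond order, and C7-O3 stands at 69% of its change in bond order. On average the two breaking bonds stand at 54% of their change in bond order. Along the path the bonds change in one stage. That leaves the place of the saddle point on the path. The blind forecast that the transition state would be central holds: the saddle point is central.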